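`C[CH2:5][C@H:6]1C[C@H:3]1[CH2:1]O`

Six reacting atoms make up the ring at the saddle point, H1, H5, C5, C6, C3 and C1, and this is the reaction they belong to: `C[CH2:5][C@H:6]1C[C@H:3]1[CH2:1]O>>C/[CH:5]=[CH:6]/C/[CH:3]=[CH:1]\O.[H][H]`. A hydrogen-hydrogen bond forms, a carbon-carbon bond breaks, two carbon-hydrogen bonds break and two carbon-carbon single bonds become double bonds: this pattern the step shares with the other members of its class, steps that start from one molecule, all from two public data sets, all recomputed at one level. For the class it counts which bonds change and which of them share an atom, nothing else in the molecule; no member has more than 8 non-hydrogen atoms.

Now the drawing, for later me. The reactant is a cyclopropane with substituents on two neighbouring ring carbons. Its three ring atoms are C3, C6 and one unlabelled methylene carbon. C6 bears one hydrogen and an ethyl group, whose methylene carbon is C5; C5 carries H5, a second hydrogen and the terminal methyl group. C3 bears one hydrogen and a hydroxymethyl group, whose carbon is C1; C1 carries H1, a second hydrogen and the hydroxyl group.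

C5-H5 breaks and C1-H1 breaks. H5 and H1 end up in the new H5-H1 bond, a separate molecule of dihydrogen. C6-C3 breaks, and that opens the three-membered ring at the bond between its two substituted carbons. C5-C6 rises to a double bond, and C3-C1 rises to a double bond.

The other product is an open chain of six carbons, an enol. C5 now bears the methyl group and one hydrogen, C6 one hydrogen and the old ring methylene, C3 that methylene and one hydrogen, C1 the hydroxyl group and one hydrogen. As drawn, the C5-C6 double bond is trans, and the C3-C1 double bond has the hydroxyl group cis to the methylene.

In this class one molecule passes through the saddle point; its barriers here are measured from the minimum at the reactant end of the path, at B3LYP-D3(BJ)/def2-SVP, on that level's own geometries and harmonic frequencies, the gas ideal at 1 atm, 298.15 K. Zero-point energy, thermal enthalpy and entropy all change on the way up; the first two changes, and minus the temperature times the third, make the electronic barrier a free energy of activation. -7.0 kcal/mol: that is the correction of this step, whose barrier is 64.3 kcal/mol in electronic energy and 57.3 kcal/mol in free energy. Taken alone the entropy term amounts to -0.6 kcal/mol; with one molecule, translation is kept and rotation nearly so, and what changes is vibration. The class is counted over 32 steps: their median correction is -7.0 kcal/mol, and four in five of them fall between -8.3 kcal/mol and -5.2 kcal/mol; the step told here lies inside that range. A margin of 1.8 kcal/mol around the electronic barrier less 7.0 kcal/mol took in at least four in five of these steps: keep it for a further step. Here: 57.3 kcal/mol with the median correction, 57.3 kcal/mol by the calculation: 0.0 kcal/mol apart, inside the margin. With the geometries unchanged, a better level, ωB97M-V/def2-TZVP, gives this step an electronic barrier of 72.1 kcal/mol.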